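`CC(=O)OC[C:4](=[O:7])[CH:3]=[C:1]=[O:2].[CH:8]#[CH:5]>>CC(=O)OC[c:4]1[o:7][cH:8][cH:5][c:1](=[O:2])[cH:3]1`

`CC(=O)c1ccc([C:4](=[O:7])[CH:3]=[C:1]=[O:2])cc1.[CH:8]#[CH:5]>>CC(=O)c1ccc(-[c:4]2[o:7][cH:8][cH:5][c:1](=[O:2])[cH:3]2)cc1`

The pair shown is made of two reactions of a single class: from left to right as drawn, a [4+2] cycloaddition of an alpha-oxoketene with an alkyne to a 4H-pyran-4-one each time.

The single change between the two structures is the group on C4: an acetoxymethyl group in the acetoxymethyl member, a 4-acetylphenyl group in the 4-acetylphenyl member. The left-hand side of each reaction holds two molecules. One is an open chain: C4 carries the group, is double-bonded to O7 and is joined to C3; C3 is double-bonded to C1, and C1 is double-bonded to O2. The other is the alkyne, with a triple bond between C8 and C5. The right-hand side holds one molecule, with a six-membered ring of C4, O7, C8, C5, C1 and C3, and O2 as the carbonyl oxygen on C1. Two bonds form, O7-C8 and C1-C5, and these close the ring; no link between two atoms is gone. C4-C3 rises to a double bond. O7-C4 drops to a single bond. C3-C1 drops to a single bond. C8-C5 drops to a double bond. On both sides of each reaction the changed group is attached to C4, an atom whose bonds change. In the acetoxymethyl member a methylene carbon is bonded to C4, and the ester group lies further off, joined to that carbon through its oxygen. In the 4-acetylphenyl member a carbon of the benzene ring is bonded to C4, and the acetyl group lies further off, at the opposite ring position.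

Which member has the lower, that is the more negative, reaction energy is said only for differences above 1.0 kcal/mol; a reaction energy is, for both members, the difference between the separate, relaxed molecules of the two sides, left-hand side subtracted from right-hand side; the four numbers rest on the structures optimised in the gas phase; the four reaction energies are electronic energies, computed at B3LYP-D3(BJ)/def2-SVP. The reaction energies in the gas phase are -61.4 kcal/mol (the acetoxymethyl member) and -64.5 kcal/mol (the 4-acetylphenyl member): the 4-acetylphenyl member is lower in reaction energy by 3.1 kcal/mol. Taken in a conductor-like polarizable continuum model of toluene, the reaction energy is -61.1 kcal/mol in the acetoxymethyl member's case and -64.0 kcal/mol in the 4-acetylphenyl member's: a difference of 2.9 kcal/mol, and the 4-acetylphenyl member lies lower. On paper, the 4-acetylphenyl member's reaction forwards and the acetoxymethyl member's backwards add up to an exchange, whose energy is the 4-acetylphenyl member's reaction energy less the acetoxymethyl member's. From the gas phase to the conductor-like model of toluene, +0.3 kcal/mol is the shift of the acetoxymethyl member's reaction energy and +0.5 kcal/mol that of the 4-acetylphenyl member's: the difference goes from -3.1 kcal/mol to -2.9 kcal/mol, a change of 0.2 kcal/mol. From 229 reactions of this class 333 pairs were formed and counted: a reaction energy shifts by 0.6 kcal/mol in the median, a difference by 0.2 kcal/mol (sizes only); eight in ten differences change by 0.5 kcal/mol at most; of 217 pairs with a lower member in the gas phase, that member is still the lower in the conductor-like model of toluene in 207, the other one in none, and the call is too close in 10; that count includes this pair. On a further pair from this class, the difference in the conductor-like model of toluene can be put equal to the one in the gas phase, a rule that is off by 0.5 kcal/mol or less eight times out of ten; the lower member stays the lower in 207 of 217 pairs that can be ranked; the 0.2 kcal/mol of a difference compares with 0.6 kcal/mol for a reaction energy on its own: at least double; the counts compare one setting with the other and give no verdict on the continuum model. Carried over unchanged, this pair's difference would be off by 0.2 kcal/mol, within the 0.5 kcal/mol allowed; the 4-acetylphenyl member stays the lower member, in the gas phase and in the conductor-like model of toluene.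

How often such an estimate holds was counted on some computed cases of the class; for further cases it may hold less often.

With the geometries unchanged, a better level, ωB97M-V/def2-TZVP, gives gas-phase reaction energies of -56.4 kcal/mol for the acetoxymethyl member and -57.1 kcal/mol for the 4-acetylphenyl member. By those values the two reaction energies are too close to rank. In toluene, by the same solvent shifts as above, they become -56.1 kcal/mol for the acetoxymethyl member and -56.6 kcal/mol for the 4-acetylphenyl member, so there the two reaction energies are too close to rank.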